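`O=[c:2]1[o:8][c:1](-c2cccc(Cc3ccccc3)c2)[n:6][s:9]1`

Two bonds have to be broken in this step, C1-O8 and S9-C2: `O=[c:2]1[o:8][c:1](-c2cccc(Cc3ccccc3)c2)[n:6][s:9]1>>O=[C:2]=[O:8].c1ccc(Cc2cccc([C:1]#[N+:6][S-:9])c2)cc1`. No pair of atoms that starts apart ends up bonded.

Both bonds belong to the five-membered ring of the reactant, in which C2 carries the exocyclic oxygen and C1 carries the phenyl ring with its benzyl group. With both gone, C2 and O8 leave as carbon dioxide, and C2-O8 rises to a double bond. C1, N6 and S9 stay on the phenyl ring as a chain of three atoms, drawn with a triple bond between C1 and N6, a positive formal charge on N6 and a negative one on S9.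

As drawn, from left to right, this step is a loss of carbon dioxide from a 1,3,4-oxathiazol-2-one to a nitrile sulfide.

Three things are open. How high is the barrier at the level of the optimisation, what do other levels give for this saddle point, and how far do those numbers differ?

Take the first question. For the energies, the level is B3LYP-D3(BJ)/def2-SVP in the gas phase and the energies are given in electronic energy, unless something else is named; a barrier is counted from the reactant at its lowest located minimum. The saddle point and the minima on both sides were optimised at B3LYP-D3(BJ)/def2-SVP. The step has to cross a barrier in electronic energy above the reactant at its lowest located minimum at B3LYP-D3(BJ)/def2-SVP in the gas phase that comes to 33.5 kcal/mol.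

What do the other levels give? Each is a single point on those optimised structures. The first of them brings a barrier in electronic energy above the reactant at its lowest located minimum at M06-2X/6-31G(d)//B3LYP-D3(BJ)/def2-SVP in the gas phase that comes to 40.7 kcal/mol. Next comes a barrier in electronic energy above the reactant at its lowest located minimum at ωB97X-D/def2-SVP//B3LYP-D3(BJ)/def2-SVP in the gas phase that comes to 40.1 kcal/mol. The final single point returns a barrier in electronic energy above the reactant at its lowest located minimum at ωB97X-D/def2-TZVP//B3LYP-D3(BJ)/def2-SVP in the gas phase that comes to 40.3 kcal/mol.

What lies between the two sides of the reaction? The level of the optimisation yields a reaction energy of 14.5 kcal/mol in electronic energy between the separate, relaxed molecules of the two sides at B3LYP-D3(BJ)/def2-SVP in the gas phase. The first single point brings a reaction energy of 19.5 kcal/mol in electronic energy between the separate, relaxed molecules of the two sides at M06-2X/6-31G(d)//B3LYP-D3(BJ)/def2-SVP in the gas phase. Next comes a reaction energy of 18.6 kcal/mol in electronic energy between the separate, relaxed molecules of the two sides at ωB97X-D/def2-SVP//B3LYP-D3(BJ)/def2-SVP in the gas phase. The final single point returns a reaction energy of 16.8 kcal/mol in electronic energy between the separate, relaxed molecules of the two sides at ωB97X-D/def2-TZVP//B3LYP-D3(BJ)/def2-SVP in the gas phase.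

How far does each barrier stand from the one at the level of the optimisation? Taking the single points in the same order, in electronic energy in the gas phase, the change from B3LYP-D3(BJ)/def2-SVP to M06-2X/6-31G(d)//B3LYP-D3(BJ)/def2-SVP raises the barrier, counted from the reactant at its lowest located minimum, by 7.2 kcal/mol. Next, in electronic energy in the gas phase, the change from B3LYP-D3(BJ)/def2-SVP to ωB97X-D/def2-SVP//B3LYP-D3(BJ)/def2-SVP raises the barrier, counted from the reactant at its lowest located minimum, by 6.6 kcal/mol. Finally, in electronic energy in the gas phase, the change from B3LYP-D3(BJ)/def2-SVP to ωB97X-D/def2-TZVP//B3LYP-D3(BJ)/def2-SVP raises the barrier, counted from the reactant at its lowest located minimum, by 6.8 kcal/mol.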